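What does the step `CCOC(=O)/[CH:2]=[CH:9]/[CH2:8][Se@:5](C)=[O:3]>>CCOC(=O)[C@H:2]([CH:9]=[CH2:8])[O:3][Se:5]C` do to its labelled atoms, and what barrier does the calculation give for it?

Read off the structures, the ethyl ester group sits on C2, which also bears one hydrogen and is joined to C9 by a double bond drawn trans. C9 bears one hydrogen and links that double bond to the methylene carbon C8, and C8 carries the selenium atom Se5. Se5 bears a methyl group and is doubly bonded to the oxygen O3; it is a stereocentre as drawn. No formal charge is drawn on any atom on either side.

As drawn, from left to right, this step is a [2,3]-sigmatropic rearrangement of an allylic sulfoxide or selenoxide (the Mislow-Evans type).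

The chain O3, Se5, C8, C9, C2 holds all the reacting atoms, and its two ends are O3 and C2. One bond forms: C2-O3, between those ends. One bond breaks: C8-Se5, the link from selenium to the carbon chain. Three bonds change order: C9-C8 rises to a double bond, C2-C9 drops to a single bond, and Se5-O3 drops to a single bond. At the saddle point these atoms form a ring of five atoms, and the ester carbonyl group is s-cis to the reacting C2-C9 double bond. The ethyl ester group stays as drawn throughout.

The product `[CH2:8]=[CH:9][C@H:2]([O:3][Se:5]C)C(=O)OCC` has the new C2-O3 bond and a new terminal double bond between C9 and C8, with C8 now a methylene end. C2 now bears the ester group, one hydrogen, O3 and C9, and is a stereocentre as drawn. O3 bridges C2 and Se5, and Se5 now bears O3 and its methyl group.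

On geometries from B3LYP-D3(BJ)/def2-SVP throughout: electronic energies in the gas phase, with barriers from the reactant at its lowest located minimum. Between B3LYP-D3(BJ)/def2-SVP and B3LYP-D3(BJ)/def2-TZVP this step's barrier moves by +3.2 kcal/mol: from 8.9 kcal/mol to 12.1 kcal/mol. For that change the class's median is +5.9 kcal/mol over 99 steps computed alike; eight of ten lie between +2.4 kcal/mol and +7.2 kcal/mol; this step lies inside that span. Add the class's median to a barrier at B3LYP-D3(BJ)/def2-SVP: in eight of ten or more of these steps the sum lay within 3.5 kcal/mol of the barrier at B3LYP-D3(BJ)/def2-TZVP; on a next step of the class allow for as much. On this step itself 8.9 kcal/mol with the median added gives 14.8 kcal/mol, 2.7 kcal/mol from the 12.1 kcal/mol at B3LYP-D3(BJ)/def2-TZVP: within that allowance; taken as it is, the barrier at B3LYP-D3(BJ)/def2-SVP misses that at B3LYP-D3(BJ)/def2-TZVP by 3.2 kcal/mol; this step is one of the 99 steps counted.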